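`n1(C)c(nc(C(=O)NCc2ccc(F)cc2)c(c1=O)O)[C:2]([N:3]([C:4](=[O:6])[C:5]([N:7](C)C)=O)[CH3:1])(C)C`

The part that moves is the link C4-N3, in the side arm of this molecule: `n1(C)c(nc(C(=O)NCc2ccc(F)cc2)c(c1=O)O)[C:2]([N:3]([C:4](=[O:6])[C:5]([N:7](C)C)=O)[CH3:1])(C)C`. No bond forms or breaks: this is a rotation about the carbon-nitrogen bond in a tertiary amide. The nitrogen N3 carries three groups: the methyl C1, the fully substituted carbon C2, and the carbonyl carbon C4, whose oxygen is O6. Both geometries and energies were taken from a neural network potential, OrbMol v2. The carbon C2 holds two methyl groups and joins a six-membered ring with two nitrogens, one of them bearing a methyl group. That ring also carries a ring carbonyl, a hydroxyl group, and an amide leading through a methylene group to a fluorinated benzene ring. Beyond C4 lies C5, a second carbonyl carbon, bonded to N7 of a dimethylamide. Two carbonyl groups therefore stand side by side on the turning unit.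

The drawing leaves several questions open. Which group on N3 faces O6 at each end of the turn? By what route do C1 and C2 pass O6? Does the link C4-N3 stretch at the top, and does C4-O6 respond? Does N3 stay flat or fold? Does the neighbouring link C5-C4 stay still? What does the turn cost, and does the final form lie above or below the first?

Begin with the two ends. At the outset C2 stands on the side of O6, and at the finish C1 does. The torsions then trace the path. At the top the torsion O6-C4-N3-C1 comes to 53°; it is about 165° at the outset and about 0° at the finish. The torsion O6-C4-N3-C2 runs from about -5° through -76° at the top to about -165°. At the top both groups on N3 lean toward O6, one on each face of the carbonyl plane.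

Next come the distances around the turning unit. C4-N3 is 1.43 Å at the top, against 1.35 Å at the outset and 1.36 Å at the finish. At the top C4-O6 measures 1.20 Å; it is 1.22 Å at the outset and 1.22 Å at the finish.

The geometry at the nitrogen comes after these. At the outset the angle sum at N3 is 359°, at the top about 340°, at the finish 358°. Only one of the two ways over the top was calculated.

The last structural question concerns the second carbonyl group. C5-C4 turns as well on the way. The twist about C5-C4 (zero when flat) reads about 45° at the top, against about 60° at the outset and about 70° at the finish.

The energies complete the answer. Energies are gas-phase electronic energy, measured from the first minimum. The turn from the first minimum requires a 16.0 kcal/mol barrier. The path began from one initial conformer. From the top, the molecule then descends past a return barrier of 14.5 kcal/mol. Counted from the start, the final form is 1.5 kcal/mol higher. The potential aims to copy ωB97M-V/def2-TZVPD.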